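Start with the groups at the reacting atoms in the reactant `CC(C)(C)O[C:1](=[CH2:6])[CH-:2][N+:7]#[C:9]C`: C1 carries a tert-butoxy group through its oxygen, C6 is a methylene end with two hydrogens, C2 carries one hydrogen, and C9 carries a methyl group. The product is `CC(C)(C)O[C:1]1=[CH:2][N:7]=[C:9](C)[CH2:6]1`. As drawn, from left to right, this step is a 1,5-electrocyclisation of a C-vinyl nitrile ylide.

In the reactant, C6, C1, C2, N7 and C9 form an open chain. It has two formal charges, minus on C2 and plus on N7. C6 is double-bonded to C1, and N7 is triply bonded to C9. The product is a five-membered ring of four carbons and one nitrogen, and it has no formal charges. The one new bond is C9-C6, and it closes the ring between the methylene end and the carbon that bears the methyl group. No bond between two atoms is lost in the drawing. C1-C6 drops to a single bond. C2-C1 rises to a double bond, so the tert-butoxy group now stands on a double-bonded ring carbon. The triple bond at N7 becomes a double bond in the ring.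

A reaction energy is the difference between the reactant and the product, each at its lowest located minimum; electronic energies in the gas phase are used throughout; one set of geometries, optimised at B3LYP-D3(BJ)/def2-SVP, serves both levels. The reaction energy of this step is -40.1 kcal/mol at B3LYP-D3(BJ)/def2-SVP, -39.2 kcal/mol at B3LYP-D3(BJ)/def2-TZVP: the reaction energy shifts by +0.9 kcal/mol. Among the 99 steps counted for this class, the median shift is +1.2 kcal/mol and eight of ten fall between +0.6 kcal/mol and +1.9 kcal/mol; this step, one of those counted, lies inside that span. With a further step of this class in hand, add 1.2 kcal/mol to its reaction energy at B3LYP-D3(BJ)/def2-SVP to estimate the one at B3LYP-D3(BJ)/def2-TZVP, allowing 0.7 kcal/mol (how far that span reaches from its median); such a margin covers the move from one level to the other and says nothing of the error left at the second. On this step: -40.1 kcal/mol plus 1.2 kcal/mol gives -38.9 kcal/mol; the value computed at B3LYP-D3(BJ)/def2-TZVP is -39.2 kcal/mol; the two values lie 0.3 kcal/mol apart, inside the margin. With the geometries unchanged, a better level, ωB97M-V/def2-TZVP, gives this step a reaction energy of -48.4 kcal/mol.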